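The step `COC[CH2:3][OH:6].C[N:1]=[CH2:9]>>COC[CH:3]=[O:6].C[NH:1][CH3:9]` makes two bonds, H3-C9 and H6-N1, and breaks two, H3-C3 and O6-H6. H3 starts on carbon C3 and ends on carbon C9. H6 starts on oxygen O6 and ends on nitrogen N1. C3-O6 rises to a double bond, and C9-N1 drops to a single bond. The step drawn here, read from left to right, is an uncatalysed transfer of two hydrogens from an alcohol to an imine.

The saddle point and the minima on both sides were optimised at B3LYP-D3(BJ)/def2-SVP, and every other level named below is a single point on those geometries. How high is the barrier of this step at each level? How far does each of those numbers lie from the one at the geometry's own level? Here the level is B3LYP-D3(BJ)/def2-SVP in the gas phase, energies are told in electronic energy and a barrier is measured from the separated molecules, save where something else is named.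

For this saddle point, the calculation gives a 19.7 kcal/mol barrier above the separated molecules, in electronic energy at B3LYP-D3(BJ)/def2-SVP in the gas phase. The same functional name with the second basis set yields a 24.6 kcal/mol barrier above the separated molecules, in electronic energy at B3LYP-D3(BJ)/def2-TZVP//B3LYP-D3(BJ)/def2-SVP in the gas phase. A second functional, on that same basis set, yields a 22.1 kcal/mol barrier above the separated molecules, in electronic energy at PBE0-D3(BJ)/def2-TZVP//B3LYP-D3(BJ)/def2-SVP in the gas phase. A third functional appears on both basis sets, with a 23.7 kcal/mol barrier above the separated molecules, in electronic energy at ωB97X-D/def2-SVP//B3LYP-D3(BJ)/def2-SVP in the gas phase and a 27.8 kcal/mol barrier above the separated molecules, in electronic energy at ωB97X-D/def2-TZVP//B3LYP-D3(BJ)/def2-SVP in the gas phase. The fourth functional, on a basis set of its own, closes the series with a 27.7 kcal/mol barrier above the separated molecules, in electronic energy at M06-2X/6-31G(d)//B3LYP-D3(BJ)/def2-SVP in the gas phase.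

Now the energy of the step from left to right, taken in the same order. The geometry's own level assigns a -4.8 kcal/mol reaction energy between the separate, relaxed molecules of the two sides, in electronic energy at B3LYP-D3(BJ)/def2-SVP in the gas phase. Its partner on the second basis set brings a -3.5 kcal/mol reaction energy between the separate, relaxed molecules of the two sides, in electronic energy at B3LYP-D3(BJ)/def2-TZVP//B3LYP-D3(BJ)/def2-SVP in the gas phase. With the second functional the result is a -3.8 kcal/mol reaction energy between the separate, relaxed molecules of the two sides, in electronic energy at PBE0-D3(BJ)/def2-TZVP//B3LYP-D3(BJ)/def2-SVP in the gas phase. The third functional returns a -5.5 kcal/mol reaction energy between the separate, relaxed molecules of the two sides, in electronic energy at ωB97X-D/def2-SVP//B3LYP-D3(BJ)/def2-SVP in the gas phase and a -4.4 kcal/mol reaction energy between the separate, relaxed molecules of the two sides, in electronic energy at ωB97X-D/def2-TZVP//B3LYP-D3(BJ)/def2-SVP in the gas phase. The fourth functional assigns a -3.9 kcal/mol reaction energy between the separate, relaxed molecules of the two sides, in electronic energy at M06-2X/6-31G(d)//B3LYP-D3(BJ)/def2-SVP in the gas phase.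

Each barrier can then be placed against the one from the geometry's own level, again in the same order. For the second basis set, set against B3LYP-D3(BJ)/def2-SVP, B3LYP-D3(BJ)/def2-TZVP//B3LYP-D3(BJ)/def2-SVP raises the barrier, counted from the separated molecules, by 4.9 kcal/mol; both barriers are in electronic energy in the gas phase. For the second functional, set against B3LYP-D3(BJ)/def2-SVP, PBE0-D3(BJ)/def2-TZVP//B3LYP-D3(BJ)/def2-SVP raises the barrier, counted from the separated molecules, by 2.4 kcal/mol; both barriers are in electronic energy in the gas phase. For the third functional on the first basis set, set against B3LYP-D3(BJ)/def2-SVP, ωB97X-D/def2-SVP//B3LYP-D3(BJ)/def2-SVP raises the barrier, counted from the separated molecules, by 4.0 kcal/mol; both barriers are in electronic energy in the gas phase. On the second basis set, set against B3LYP-D3(BJ)/def2-SVP, ωB97X-D/def2-TZVP//B3LYP-D3(BJ)/def2-SVP raises the barrier, counted from the separated molecules, by 8.1 kcal/mol; both barriers are in electronic energy in the gas phase. For the fourth functional, set against B3LYP-D3(BJ)/def2-SVP, M06-2X/6-31G(d)//B3LYP-D3(BJ)/def2-SVP raises the barrier, counted from the separated molecules, by 8.0 kcal/mol; both barriers are in electronic energy in the gas phase.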